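Start with the nitrogen partner, `C/[N:8]=[N+:4](\C)[N-:7]C(C)=O`, and read along its chain of three nitrogens. At one end sits N7, which carries an acetyl group and a formal negative charge. In the middle sits N4, which carries a methyl group and a formal positive charge. At the other end sits N8, which carries a methyl group of its own and is drawn with a double bond to N4. The other partner, `C[C:5]#[C:3]C(F)(F)F`, is a short carbon chain with a triple bond in its middle. One carbon of that triple bond, C5, carries a methyl group. The other, C3, carries a trifluoromethyl group. Neither of them has a hydrogen on it.

With every reacting atom labelled, the whole change is drawn as `CC(=O)[N-:7]/[N+:4](C)=[N:8]/C.C[C:5]#[C:3]C(F)(F)F>>CC(=O)[N:7]1[N:4](C)[N:8](C)[C:5](C)=[C:3]1C(F)(F)F`. Two bonds form: N8-C5 joins the methyl end of the nitrogen chain to the methyl-bearing carbon, and N7-C3 joins the acetyl-bearing nitrogen to the carbon with the trifluoromethyl group. N8-N4 drops to a single bond, and the triple bond C5-C3 drops to a double bond.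

The product is `CC(=O)[N:7]1[C:3](C(F)(F)F)=[C:5](C)[N:8](C)[N:4]1C`, a five-membered ring of three nitrogens and two carbons, drawn with no formal charges. Going round it, the order is N7, N4, N8, C5, C3 and back to N7. The acetyl group stays on N7, right beside the trifluoromethyl group on C3. N4 keeps its methyl group and now has a single bond to each neighbouring nitrogen. The methyl group on N8 stands next to the methyl group on C5. Every atom of the ring carries a substituent.

A card of this reaction's class is counted over 36 reactions that we have computed ourselves, each with a path that joins its two ends; each is, as drawn, a 1,3-dipolar cycloaddition of an azimine to an alkyne; all of them pair an azimine with an internal alkyne or ethyne. Energies are electronic energies at ωB97M-V/def2-TZVP//B3LYP-D3(BJ)/def2-SVP in the gas phase; a barrier counts from the separated molecules. From 8.0 kcal/mol to 21.5 kcal/mol run the middle eight tenths of the card's barriers; the median of all is 13.7 kcal/mol. Tried on its own members, each left out in turn, the median of the others misses the calculated barrier by 3.5 kcal/mol on the mean; 53% of these estimates lie within two kcal/mol. Left out in its turn, this reaction is given 13.5 kcal/mol. The calculation gives a barrier of 14.5 kcal/mol. Among the card's barriers this one lies inside the span that holds eight of ten. The estimate came out 1.0 kcal/mol too low, a miss smaller than the card's mean error of 3.5 kcal/mol. At the saddle point, N8-C5: between 2.08 Å and 2.20 Å in eight of ten of the card's reactions, 2.16 Å by the card's estimate, 2.13 Å in the calculation; N7-C3: between 2.12 Å and 2.22 Å in eight of ten of the card's reactions, 2.19 Å by the card's estimate, 2.19 Å in the calculation. As judged by how far its bonds have changed, the saddle point is early.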